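Notes on one proton step. What the forecaster could see: the structures, the bonds that change, the level, the medium and the question. What it could not see: any number from the calculation. So I write the structures down and reason from them, as it had to.

The step as drawn: `[C@H]([C@@](OC)([NH2+:5]CCC)[O-:7])([C@H]1CC[C@H](O)C=C1)NS(c1ccc(cc1)-c1ccc(OC)cc1)(=O)=O.c1ccc[c:10](=[O:4])[nH:9]1>>COc1ccc(cc1)-c1ccc(S(=O)(=O)N[C@H]([C@@H]2C=C[C@H](CC2)O)[C@@]([OH:7])(OC)[NH:5]CCC)cc1.[OH:4][c:10]1[n:9]cccc1`.

What happens here is a proton relay via 2-pyridone that turns a zwitterionic tetrahedral adduct into the neutral form.

Left side first. In the substrate, N5 carries H5, a second hydrogen and a propyl chain, with a formal plus charge on N5. The carbon bonded to N5 also holds O7, with a formal minus charge, plus a methoxy group and a carbon that bears the sulfonamide nitrogen. The pyridone is a six-membered ring with H9 on N9 and O4 on C10, and C10 is bonded to N9. As drawn, N9-H9 breaks and O7-H9 forms, while N5-H5 breaks and H5-O4 forms. The right side has no formal charge on N5 or O7, and in the ring O4 is a hydroxyl oxygen on C10.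

The forecaster pictured the pyridone as a shuttle that gives one proton and takes another. The forecaster judged the charge-separated reactants very high in energy in the gas phase. The forecaster thought the methoxy group and the neighbouring carbon would stabilise that charge pair only modestly. Neutralising the charges should release a great deal of energy, even after the supposed cost of the hydroxypyridine form, which the forecaster mistook for the less favoured tautomer, though on its own in the gas phase it is slightly more stable than the pyridone. The forecaster reasoned that the barrier should come from little more than a slight shift of the heavy atoms. With so much energy released, the transition state should be early with respect to H5. N5-H5 should be only modestly stretched there. The forming H5-O4 bond should remain long.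

Now the calculation.

Both energies and geometries were produced by a neural network potential named OrbMol v2.

Barriers start from the path's first minimum, in gas-phase electronic energy; at the reactant end the molecules form a single complex.

Across the step the calculation arrives at a reaction energy that comes to -2.7 kcal/mol from start to end of the path, where the products stay together as one complex. At this level, and from complex to complex, the step releases less energy than the forecaster expected.

The height of the saddle point comes out as a barrier of 4.0 kcal/mol, and the blind forecast of 3.0 kcal/mol for the barrier came out 1.0 kcal/mol too low. The barrier starts from one arrangement and conformer of the partners, and a lower one may exist.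

Take H9 and its two bonds. The optimised reactant has N9-H9 of length 1.05 Å in the path's first minimum. Next to that stand N9-H9 at 1.36 Å at the saddle and O7-H9 at 1.14 Å in the transition structure. A third geometry has O7-H9 measuring 0.99 Å at the end of the path.

GFN2-xTB supplied the Wiberg bond orders. The two bonds to H9 carry an N9-H9 bond order of 0.35 at the saddle and an O7-H9 bond order of 0.52.

Now H5. The optimised geometries have N5-H5 of length 1.04 Å at the start of the path and N5-H5 at 1.10 Å in the transition state. The guess of 1.13 Å for N5-H5 lay 0.03 Å too long. N5-H5 in the transition state, 1.10 Å, is shorter than N9-H9, 1.36 Å. Its bond order comes to an N5-H5 bond order of 0.70 at the saddle point.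

In the ring, the calculation assigns an O4-C10 bond order of 1.39. The forming bond to H5 carries an H5-O4 bond order of 0.19.

The product geometry has an H5-O4 distance of 1.00 Å at the path's product end. Its counterpart is H5-O4 at 1.50 Å in the transition state, and the guess of 1.50 Å for H5-O4 proved right to the printed digit. The potential approximates ωB97M-V in def2-TZVPD. To match DFT on steps of this kind, the energy of the saddle point was lowered by three tenths of a kcal/mol. Zero-point energy is not part of the electronic energies, while a hydrogen moves in this step. The drawing leaves out a hydrogen bond from a hydrogen on nitrogen of the substrate to a sulfonyl oxygen of the substrate, present at the start and at the saddle point.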